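Start with the drawing, `C[O:1][CH:2](C)[NH:6][CH3:8]>>[H]/[N:6]=[CH:2]\C.C[O:1][CH3:8]`, and read off which groups sit on the reacting atoms. In this step a carbon-oxygen bond forms, a carbon-nitrogen bond breaks, a carbon-oxygen bond breaks and a carbon-nitrogen single bond becomes a double bond; the steps of its class, steps that start from one molecule, taken from two public data sets and computed anew, all share this pattern of bonds between the same elements. For the class it counts which bonds change and which of them share an atom, nothing else in the molecule; no member has more than 10 non-hydrogen atoms.

What do you find on the left? One molecule, built around C2, a carbon that bears a hydrogen, a methyl group, the oxygen O1 and the nitrogen N6. O1 is an ether oxygen: its second substituent is a methyl group. N6 is an amine nitrogen with a hydrogen and the methyl carbon C8 as its other two substituents. And C8 itself? It bears three hydrogens and is bonded to N6 alone.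

Which bonds change? C8-N6 breaks and C8-O1 forms. At C2, C2-O1 breaks and C2-N6 rises to a double bond. How many atoms take part at the saddle point? Four: O1, C2, N6 and C8 form a ring of four atoms there. What is new on the right? Two molecules: dimethyl ether, in which O1 now bears C8 in addition to its methyl group, and an imine, in which a double bond joins N6, bearing a single hydrogen, to C2, bearing a hydrogen and a methyl group.

Measured from the minimum at the reactant end of the path, the two barriers share one level, B3LYP-D3(BJ)/def2-SVP, which also gave geometries and harmonic frequencies; the gas counts as ideal, 1 atm, 298.15 K; in this class one molecule passes through the saddle point. From electronic to Gibbs free energy a barrier adds three changes: zero-point energy, thermal enthalpy, and entropy times minus the temperature. This step has an electronic barrier of 93.4 kcal/mol; in free energy it stands at 89.7 kcal/mol: a correction of -3.7 kcal/mol. A lone molecule gives up neither its translation nor much of its rotation on the way up, so the entropy term stays small: -0.3 kcal/mol. -2.9 kcal/mol is the median correction over 134 of the class's steps, and -4.4 kcal/mol to -1.5 kcal/mol holds four in five of them; the step told here lies inside that range. The rule to carry over: electronic barrier less 2.9 kcal/mol gives the barrier in free energy, within 1.5 kcal/mol for at least four in five counted steps. On this step the rule predicts 90.5 kcal/mol, the calculation finds 89.7 kcal/mol, 0.8 kcal/mol away, inside the margin.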